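Student: Which atoms react in this step, and what sits on them?

Tutor: Start from the drawing: `CC(C)(C=O)[C:4]#[CH:3].C[S:5][OH:2]>>CC(C)(C=O)[C:4](=[CH2:3])[S@@:5](C)=[O:2]`. As drawn, from left to right, this step is a syn addition of a sulfenic acid to an alkyne over five centres, giving the vinyl sulfoxide. The alkyne `[CH:3]#[C:4]C(C)(C)C=O` has its triple bond between C3 and C4. C3 is the terminal carbon and carries one hydrogen. C4 carries a carbon that bears two methyl groups and an aldehyde group. In the sulfenic acid `C[S:5][OH:2]`, S5 carries a methyl group and O2, and O2 carries H2. H2 passes from O2 to C3: the O2-H2 bond breaks and the C3-H2 bond forms. S5 attaches to the alkyne at C4, where the C4-S5 bond forms. The C3-C4 bond is a double bond in the product `[CH2:3]=[C:4]([S@@:5](C)=[O:2])C(C)(C)C=O`. There C3 is a methylene end with the former H2 and its original hydrogen, and C4 carries S5 and the carbon with the two methyl groups. S5 bears the methyl group, C4 and O2, which is now drawn doubly bonded to it, and the drawing fixes the configuration at S5.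

A solvent model enters by single points alone, on the geometries optimised in the gas phase; one level serves throughout, B3LYP-D3(BJ)/def2-SVP, and the energies are electronic; every barrier is taken from the separated molecules. In the gas phase this step's barrier is 6.2 kcal/mol; in a conductor-like polarizable continuum model of toluene it is 7.8 kcal/mol, and the shift is +1.6 kcal/mol. Looking at all 338 counted steps of this class, this change of medium moves the barrier by +1.8 kcal/mol in the median; +1.4 kcal/mol to +2.1 kcal/mol covers eight of ten steps; this step belongs to those counted and lies within that span. Should a further step of the class come up, its barrier in the gas phase plus 1.8 kcal/mol stands for the one in the conductor-like model of toluene, in most cases within 0.4 kcal/mol (so far does the span reach from its median); the margin is as wide as the shift scatters in the class and says nothing of a model's accuracy. Carried out on this step, the rule gives 6.2 kcal/mol plus 1.8 kcal/mol, that is 8.0 kcal/mol, and the calculation in the conductor-like model of toluene has 7.8 kcal/mol, so that 0.2 kcal/mol lies between the two, inside the margin; the barrier in the gas phase, left as it is, lies 1.6 kcal/mol from the value computed in the conductor-like model of toluene.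

How often such an estimate holds was counted on some computed cases of the class; for further cases it may hold less often.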